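`CC/[CH:1]=[N+:4](/C)[O-:9].COC(=O)[CH:3]=[CH2:2]`

One group separates the two reactions: on C3 of the alkene stands a methoxycarbonyl group in one member and an allyl group in the other. Both members begin with `CC/[CH:1]=[N+:4](/C)[O-:9]`. Its partner is `COC(=O)[CH:3]=[CH2:2]` in the methoxycarbonyl member and `C=CC[CH:3]=[CH2:2]` in the allyl member. For the methoxycarbonyl member the whole reaction is drawn as `CC/[CH:1]=[N+:4](/C)[O-:9].COC(=O)[CH:3]=[CH2:2]>>CC[C@@H:1]1[N:4](C)[O:9][C@H:3](C(=O)OC)[CH2:2]1`, and the allyl member differs from it in that group alone.

C1-C2 and O9-C3 form, while C1-N4 and C2-C3 each drop to a single bond. The ring that closes holds C1, C2, C3, O9 and N4, five atoms. The changed group sits on C3, an atom that gains a bond. What does a group on that atom do to the barrier, how long are the two new bonds at the transition state, and where does charge sit?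

The barrier comes before the rest. Unless something else is named, barriers are counted from the separated molecules and given in electronic energy, in the gas phase, at ωB97M-V/def2-TZVP//B3LYP-D3(BJ)/def2-SVP. The calculation settles the matter for this pair: going from the methoxycarbonyl member to the allyl member raises the barrier in electronic energy above the separated molecules at ωB97M-V/def2-TZVP//B3LYP-D3(BJ)/def2-SVP in the gas phase by 3.3 kcal/mol, from 9.7 kcal/mol to 13.0 kcal/mol. And at the level of the geometry optimisation alone? The barrier in electronic energy above the separated molecules at B3LYP-D3(BJ)/def2-SVP in the gas phase for the methoxycarbonyl member, 3.2 kcal/mol, is lower than that for the allyl member, 7.8 kcal/mol.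

Now the transition states. The bond orders are of Wiberg's kind, in the IAO basis and the charges are IAO charges, at B3LYP-D3(BJ)/def2-SVP. How far along the path do they stand? The transition state is early in both members.

The group stands on C3. The bond to ask about now is O9-C3. How long is it in each optimised structure? O9-C3 at the transition state of the methoxycarbonyl member, 2.23 Å, is longer than that bond at the transition state of the allyl member, 2.16 Å.

The other new bond joins C1 to C2, the methylene end of the alkene. What length does it show? C1-C2 at the transition state of the methoxycarbonyl member, 2.06 Å, is shorter than that bond at the transition state of the allyl member, 2.17 Å. Which of the two bonds has come further in the methoxycarbonyl member? At the transition state of the methoxycarbonyl member, C1-C2 is further along than O9-C3.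

Charge comes next. What does C3 carry, with the changed group on it? The charge on C3 at the transition state of the allyl member, -0.07 e, is more positive than that at the transition state of the methoxycarbonyl member, -0.16 e. At O9, the atom joining it, the charge on O9 at the transition state of the methoxycarbonyl member, -0.42 e, is more positive than that at the transition state of the allyl member, -0.46 e. Turning to C1, the charge on C1 at the transition state of the methoxycarbonyl member, -0.02 e, and that at the transition state of the allyl member, -0.03 e, are about the same.

Where does the step end? The two members arrive at `CC[C@H]1C[C@@H](C(=O)OC)ON1C` and `C=CC[C@H]1C[C@@H](CC)N(C)O1`, each with a ring of five atoms. For the whole step, the reaction energy in electronic energy between the separate, relaxed molecules of the two sides at ωB97M-V/def2-TZVP//B3LYP-D3(BJ)/def2-SVP in the gas phase for the methoxycarbonyl member, -30.1 kcal/mol, is higher than that for the allyl member, -34.7 kcal/mol.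

C2 is still open. What charge does it carry at each transition state? The charge on C2 at the transition state of the methoxycarbonyl member, -0.29 e, is more positive than that at the transition state of the allyl member, -0.33 e.

Does the charge on C2 at the transition state go along with the barrier in this pair?

In this pair the lower barrier in electronic energy above the separated molecules at ωB97M-V/def2-TZVP//B3LYP-D3(BJ)/def2-SVP in the gas phase goes with the less negative charge on C2 at the transition state.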